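Bonds to make and break, by atom label, in this one: `c1coc([C:9](/[CH:6]=[CH:1]\[CH:8]=[CH2:2])=[C:4]=[O:10])n1>>c1coc([C:9]2=[CH:6][CH:1]=[CH:8][CH2:2][C:4]2=[O:10])n1`. The step drawn here, read from left to right, is a six-electron ring closure of a dienylketene to a cyclohexa-2,4-dienone. C4-C2 forms, the one new bond between atoms that are apart on the left, and no pair of atoms comes apart. On the left sits an open chain: the ketene unit O10, C4, C9, with C4 doubly bonded to both O10 and C9, then C6, C1, C8 and C2, with double bonds C6-C1 and C8-C2 and a single bond C1-C8. C9 and C8 stand cis across C6-C1. C2 is the chain end, a methylene carbon with two hydrogens; C6, C1 and C8 each carry one hydrogen. C9 carries no hydrogen; its substituent is an oxazole ring, attached through the ring carbon between oxygen and nitrogen. On the right C2, C4, C9, C6, C1 and C8 make a six-membered carbon ring, a cyclic ketone. C4 is the carbonyl carbon there, bonded to O10, C9 and C2. C4-C9 drops to a single bond, as do C6-C1 and C8-C2. C9-C6 rises to a double bond, and so does C1-C8. C2 is a ring methylene between C8 and C4. Each reaction energy is taken between the reactant and the product, each at its lowest located minimum; one set of geometries, optimised at B3LYP-D3(BJ)/def2-SVP, serves both levels; electronic energies in the gas phase are used throughout. The reaction energy of this step is -25.1 kcal/mol at M06-2X/def2-TZVP, -26.9 kcal/mol at ωB97M-V/def2-TZVP, a shift of -1.8 kcal/mol. Among the 127 steps counted for this class, the median shift is -2.3 kcal/mol, with eight of ten between -3.1 kcal/mol and -1.8 kcal/mol; this step is among those counted and lies at the upper end of that span. As to a further step of the class, the estimate of the reaction energy at ωB97M-V/def2-TZVP is the value at M06-2X/def2-TZVP less 2.3 kcal/mol, give or take 0.8 kcal/mol, as far as that span reaches from the median; such a margin covers the move from one level to the other and says nothing of the error left at the second. For this step the rule yields -25.1 kcal/mol less 2.3 kcal/mol, that is -27.4 kcal/mol; at ωB97M-V/def2-TZVP the calculation gives -26.9 kcal/mol; 0.5 kcal/mol apart, inside the margin.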